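`C[C:10](=[O:1])[C:7](c1ccccn1)=[C:5]=[O:6].C[C:4]#[C:8]C`

Where do O1-C4 and C5-C8 have to be made, and what becomes of the bonds around them? Read the reaction as drawn: `C[C:10](=[O:1])[C:7](c1ccccn1)=[C:5]=[O:6].C[C:4]#[C:8]C>>C[c:10]1[o:1][c:4](C)[c:8](C)[c:5](=[O:6])[c:7]1-c1ccccn1`. The step drawn here, read from left to right, is a [4+2] cycloaddition of an alpha-oxoketene with an alkyne to a 4H-pyran-4-one.

What do you have on the left? The alpha-oxoketene is `C[C:10](=[O:1])[C:7](=[C:5]=[O:6])c1ccccn1`. C7 carries three neighbours: the ketene carbon C5, joined to it by a double bond and itself doubly bound to O6; the carbonyl carbon C10, which bears a methyl group and is double-bonded to O1; and a pyridine ring, attached through the ring carbon next to the ring nitrogen. The alkyne is `C[C:4]#[C:8]C`. Its two carbons, C4 and C8, are joined by a triple bond, and each carries one methyl group and nothing else.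

Which atoms meet? O1 meets C4, and C5 meets C8. Two bonds form, O1-C4 and C5-C8, and no bond breaks. What happens to the rest? Follow the chain from O1 through C10 and C7 to C5. O1-C10 drops to a single bond, C10-C7 rises to a double bond, and C7-C5 drops to a single bond. C4-C8, a triple bond on the left, stands as a double bond on the right.

What do you get? The product is `C[c:4]1[o:1][c:10](C)[c:7](-c2ccccn2)[c:5](=[O:6])[c:8]1C`, with a new six-membered ring of O1, C4, C8, C5, C7 and C10. O6 is the carbonyl oxygen on C5, C7 bears the pyridine ring, and C4, C8 and C10 each bear a methyl group.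

Electronic energies in the gas phase, barriers from the separated molecules; both levels on geometries from B3LYP-D3(BJ)/def2-SVP. At B3LYP-D3(BJ)/def2-SVP this step's barrier is 17.7 kcal/mol, at B3LYP-D3(BJ)/def2-TZVP 21.1 kcal/mol: a move by +3.4 kcal/mol. For that change the class's median is +3.4 kcal/mol over 47 steps computed alike; eight of ten lie between +2.9 kcal/mol and +4.1 kcal/mol; this step lies inside that span. For a next step of this class computed alike: add the class's median to the barrier at B3LYP-D3(BJ)/def2-SVP and allow for 0.7 kcal/mol: so near the sum came to the barrier at B3LYP-D3(BJ)/def2-TZVP in eight of ten or more of these steps. Tried on this step: 21.1 kcal/mol expected, 21.1 kcal/mol found at B3LYP-D3(BJ)/def2-TZVP: off by 0.0 kcal/mol, inside the allowance.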